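Bonds to make, bonds to change: I read them off `O=C(C(F)(F)F)[C:5]#[N+:9][S-:7].Fc1cccc([CH:8]=[O:4])c1>>O=C(C(F)(F)F)[C:5]1=[N:9][S:7][O:4][C@H:8]1c1cccc(F)c1`. C5-C8 has to form. S7-O4 has to form. C8-O4 drops to a single bond. C5-N9 stands as a triple bond on the left and as a double bond on the right. I find no bond drawn as breaking, so the two molecules stay whole and join.

Now I check the two ends. On the left, N9 carries a formal positive charge and S7 a formal negative one. On the right, both are neutral. The new ring holds C5, N9, S7, O4 and C8, five atoms in all. C5 keeps its trifluoroacetyl group. C8 keeps its fluorophenyl ring and its hydrogen.

As drawn, from left to right, this step is a 1,3-dipolar cycloaddition of a nitrile sulfide to a carbonyl group. This way round is one of two ways in which these two partners could add; calculation alone does not settle which way such partners take in an experiment.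

I fix the geometry next. The saddle point and the minima on both sides were optimised at B3LYP-D3(BJ)/def2-SVP. Every other level here is a single point on those geometries. Three questions are open for me. How high is the barrier at the geometry's own level? What do the other two levels give for this same saddle point? And where does the product side lie against the reactant side?

The setting, unless another is named: electronic energy, B3LYP-D3(BJ)/def2-SVP, the gas phase, with a barrier measured from the separated molecules.

I start with the geometry's own level, and the calculation finds a barrier that comes to 10.2 kcal/mol above the separated molecules, in electronic energy at B3LYP-D3(BJ)/def2-SVP in the gas phase. Now I keep the structures and change the basis set, and the saddle point comes out with a barrier that comes to 12.6 kcal/mol above the separated molecules, in electronic energy at B3LYP-D3(BJ)/def2-TZVP//B3LYP-D3(BJ)/def2-SVP in the gas phase. Then I change the level once again and arrive at a barrier that comes to 14.8 kcal/mol above the separated molecules, in electronic energy at ωB97X-D/6-311+G(d,p)//B3LYP-D3(BJ)/def2-SVP in the gas phase.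

Now the two ends of the step. I begin again with the geometry's own level, which has a -17.6 kcal/mol reaction energy between the separate, relaxed molecules of the two sides, in electronic energy at B3LYP-D3(BJ)/def2-SVP in the gas phase. The next single point brings a -19.3 kcal/mol reaction energy between the separate, relaxed molecules of the two sides, in electronic energy at B3LYP-D3(BJ)/def2-TZVP//B3LYP-D3(BJ)/def2-SVP in the gas phase. The last one brings a -21.0 kcal/mol reaction energy between the separate, relaxed molecules of the two sides, in electronic energy at ωB97X-D/6-311+G(d,p)//B3LYP-D3(BJ)/def2-SVP in the gas phase.

I return to the saddle point. How far does each single point lie from the geometry's own level? I take them in the same sequence.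

With B3LYP-D3(BJ)/def2-SVP as the reference, B3LYP-D3(BJ)/def2-TZVP//B3LYP-D3(BJ)/def2-SVP gives a barrier, counted from the separated molecules, that is 2.4 kcal/mol higher, in electronic energy in the gas phase. With B3LYP-D3(BJ)/def2-SVP as the reference, ωB97X-D/6-311+G(d,p)//B3LYP-D3(BJ)/def2-SVP gives a barrier, counted from the separated molecules, that is 4.6 kcal/mol higher, in electronic energy in the gas phase. Outside that comparison, for steps of this kind the more reliable ωB97M-V/def2-TZVP puts the reaction energy about 9 kcal/mol lower than ωB97X-D/6-311+G(d,p) does, which would make it about -30 kcal/mol for this step.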